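If I swap the propyl group on the aldehyde carbon for difluoromethyl, what happens to the barrier of this cycloaddition?

Let us start from the drawing, with the difluoromethyl case: `Cl[C:8]1=[CH:4][CH:2]=[CH:6]C1.FC(F)[CH:7]=[O:3]>>FC(F)[C@H:7]1[C@H:6]2C[C@:8](Cl)([CH:4]=[CH:2]2)[O:3]1`. The diene is `Cl[C:8]1=[CH:4][CH:2]=[CH:6]C1`, a five-membered ring with chlorine on C8, the carbon at one end of the diene. C6, at the other end, carries one hydrogen. Its partner is the aldehyde `[O:3]=[CH:7]C(F)F`, and in the other member the aldehyde is `CCC[CH:7]=[O:3]`. Both have C7 double-bonded to O3. Two bonds form, C6-C7 and C8-O3. In the new ring C7-O3 drops to a single bond, C6-C2 and C4-C8 drop to single bonds, and C2-C4 rises to a double bond. The one thing that differs is the group on C7, difluoromethyl or propyl, and C7 is an atom that forms a new bond. The two fluorines sit on the carbon next to C7.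

What could one say from these structures alone? The forecaster reasoned that the step would run on electron flow from the diene into the carbonyl. It reasoned that the two fluorines would draw electron density through the bonds and make the aldehyde more electrophilic. The propyl group was expected to donate electrons and leave its aldehyde a sluggish partner. The forecaster concluded that the difluoromethyl member would have the lower barrier, and it guessed a size for the gap.

The setting, unless another is named: electronic energy, ωB97M-V/def2-TZVP//B3LYP-D3(BJ)/def2-SVP, the gas phase, with a barrier measured from the separated molecules. Each member's transition state is the exo one; the endo paths are not compared here. The blind forecast that the difluoromethyl member would have the lower barrier holds: the barrier in electronic energy above the separated molecules at ωB97M-V/def2-TZVP//B3LYP-D3(BJ)/def2-SVP in the gas phase for the difluoromethyl member, 14.1 kcal/mol, is lower than that for the propyl member, 22.3 kcal/mol. On the size of the gap, the blind forecast of 4.0 kcal/mol for the gap by which the difluoromethyl member would lie below the other, both barriers taken in electronic energy above the separated molecules at ωB97M-V/def2-TZVP//B3LYP-D3(BJ)/def2-SVP in the gas phase, came out 4.2 kcal/mol too small. From one member to the other, the barrier in electronic energy above the separated molecules at ωB97M-V/def2-TZVP//B3LYP-D3(BJ)/def2-SVP in the gas phase of the propyl member lies 8.2 kcal/mol above that of the difluoromethyl member.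

Now look inside each transition state. Bond orders are Wiberg bond orders in the IAO basis and charges are IAO charges, at B3LYP-D3(BJ)/def2-SVP. The group stands on C7. The bonds to ask about are C6-C7, which reaches that atom directly, and then C8-O3, which closes the ring at the oxygen of the same carbonyl. At the transition state of the difluoromethyl member, C8-O3 is less advanced than C6-C7. C6-C7 is further along than C8-O3 at the transition state of the propyl member.

Next, set the two members side by side. The two members are about the same in the share of its change in bond order that C6-C7 has made, the share of its change in bond order that C8-O3 has made, the charge on C6, the charge on C8 and the charge on O3, all at the transition state. C7 itself comes next: the charge on C7 at the transition state of the difluoromethyl member, 0.12 e, is more negative than that at the transition state of the propyl member, 0.16 e.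

Where along the path do these saddle points lie? The transition state is central in both members. And where does the step end? At the product side, the reaction energy in electronic energy between the separate, relaxed molecules of the two sides at ωB97M-V/def2-TZVP//B3LYP-D3(BJ)/def2-SVP in the gas phase for the difluoromethyl member, -18.9 kcal/mol, is lower than that for the propyl member, -12.2 kcal/mol.

One last comparison returns to the barriers: the barrier in electronic energy above the separated molecules at B3LYP-D3(BJ)/def2-SVP in the gas phase for the propyl member, 18.7 kcal/mol, is higher than that for the difluoromethyl member, 8.9 kcal/mol.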